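`FC(F)(F)c1cccc(/[CH:4]=[CH:5]/[CH2:2][Si:6](F)(F)F)c1>>FC(F)(F)c1cccc([C@@H:4]([CH:5]=[CH2:2])[Si:6](F)(F)F)c1`

`F[Si:6](F)(F)[CH2:2]/[CH:5]=[CH:4]/Cl>>F[Si:6](F)(F)[C@H:4](Cl)[CH:5]=[CH2:2]`

One class holds both reactions shown: taken from left to right as drawn, either one is a 1,3-silyl shift of an allylsilane.

The single change between the two structures is the group on C4: a substituted phenyl ring in the 3-(trifluoromethyl)phenyl member, a chlorine atom in the chloro member. On the left-hand side of each reaction stands a chain of three carbons, C2, C5 and C4. C2 is a methylene carbon bonded to Si6, the silicon of a trifluorosilyl group, and a double bond joins C5 to C4. On the right-hand side stands an isomer of that molecule. Si6 with its three fluorines is bonded to C4, which also carries a hydrogen, the changed group and C5, and C2 is the methylene end of a terminal alkene.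

In both members the right-hand side has the new Si6-C4 bond, and the Si6-C2 bond is gone. C2-C5 rises to a double bond, and C5-C4 drops to a single bond.

In the chloro member the chlorine atom is bonded directly to C4 on both sides: on the left to an alkene carbon, on the right to the carbon that holds Si6. In the 3-(trifluoromethyl)phenyl member a ring carbon occupies that place on C4 on both sides, and the trifluoromethyl group stands further off, at the meta position of the ring.

One definition serves both members: right-hand side less left-hand side, taken between the reactant and the product, each at its lowest located minimum; the four numbers rest on the structures optimised in the gas phase; a difference of 1.0 kcal/mol or less is too close to call; above that, the lower reaction energy is the more negative or less positive one; what is compared throughout is the electronic reaction energy at B3LYP-D3(BJ)/def2-SVP.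

The 3-(trifluoromethyl)phenyl member's reaction energy in the gas phase amounts to 6.0 kcal/mol, the chloro member's to 4.7 kcal/mol; the two differ by 1.3 kcal/mol, with the chloro member the lower.

For the reaction energy in a conductor-like polarizable continuum model of toluene the calculation returns 6.5 kcal/mol for the 3-(trifluoromethyl)phenyl member and 5.0 kcal/mol for the chloro member; the two differ by 1.5 kcal/mol, with the chloro member the lower.

Run the chloro member's reaction forwards and the 3-(trifluoromethyl)phenyl member's backwards, on paper: the energy of that exchange is the chloro member's reaction energy less the 3-(trifluoromethyl)phenyl member's.

On going from the gas phase to the conductor-like model of toluene the reaction energy of the 3-(trifluoromethyl)phenyl member shifts by +0.5 kcal/mol, the one of the chloro member by +0.3 kcal/mol; with its sign, the difference is -1.3 kcal/mol before and -1.5 kcal/mol after the change, 0.2 kcal/mol apart.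

For this class the count runs over 241 pairs, which draw on 183 reactions: a pair's difference changes by a median of 0.1 kcal/mol, against 0.1 kcal/mol for a reaction energy alone, both as sizes; in eight pairs out of ten the change is 0.3 kcal/mol or less; of 133 pairs with a lower member in the gas phase, that member is still the lower in the conductor-like model of toluene in 127, the other one in none, and the call is too close in 6; this pair was itself counted.

If a further pair from the class is to be judged, take the difference in the conductor-like model of toluene to be its value in the gas phase: within 0.3 kcal/mol of that value eight times out of ten; in 127 of the 133 ranked pairs the lower member stays the same; in this class one reaction energy alone shifts no more than a difference changes: 0.1 kcal/mol against 0.1 kcal/mol in the median; the counts compare one setting with the other and give no verdict on the continuum model.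

Held against that rule, this pair's difference changes by 0.2 kcal/mol, within the rule's 0.3 kcal/mol; the ranking is the same both times: the chloro member lies lower in the gas phase and in the conductor-like model of toluene.

How often such an estimate holds was counted on some computed cases of the class; for further cases it may hold less often.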